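Which groups sit on the reacting atoms of `[CH:9]#[N+:3][NH-:1].CO[C@@H](C)[CH:7]=[O:4]>>CO[C@@H](C)[C@@H:7]1[NH:1][N:3]=[CH:9][O:4]1`, and which stand next to them?

The step drawn here, read from left to right, is a 1,3-dipolar cycloaddition of a nitrile imine to a carbonyl group.

The nitrile imine is a chain of three atoms. C9 carries one hydrogen and a triple bond to N3. N3 bears the formal positive charge and is joined to N1, which carries one hydrogen and the formal negative charge. The other molecule is an aldehyde: C7 carries one hydrogen and a double bond to O4, and its neighbouring carbon is a stereocentre bearing a methoxy group and a methyl group.

Which bonds change between these atoms? C9-O4 forms and N1-C7 forms, and these two new bonds close a ring of five atoms in the drawn product. C9-N3 drops to a double bond. O4-C7 drops to a single bond. The product carries no formal charge, and C7 is drawn there as a stereocentre.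

Every barrier is taken from the separated molecules; a solvent model enters by single points alone, on the geometries optimised in the gas phase; every barrier here is an electronic energy at B3LYP-D3(BJ)/def2-SVP. For this step the calculation gives a barrier of 3.7 kcal/mol in the gas phase and of 4.9 kcal/mol in a conductor-like polarizable continuum model of toluene: a change of +1.2 kcal/mol. Taking the 54 counted steps of the class together, a median shift of +1.6 kcal/mol is found, and a span of +1.0 kcal/mol to +2.1 kcal/mol for eight of ten; this step is one of the counted; it lies within that span. If a further step of this class is in question, to get the barrier in the conductor-like model of toluene, add 1.6 kcal/mol to the one in the gas phase; the margin that goes with the estimate is 0.6 kcal/mol, the farthest that the span runs from its median; the margin is on the shift alone, not on how true the continuum model is. Carried out on this step, the rule gives 3.7 kcal/mol plus 1.6 kcal/mol, that is 5.3 kcal/mol; the calculation in the conductor-like model of toluene gives 4.9 kcal/mol, a distance of 0.4 kcal/mol, inside the margin; with nothing added the gap would be 1.2 kcal/mol.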